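`C[NH:1][CH:5]([OH:9])[C:10](=O)[CH:2]=[O:8]`

The bonds change inside a ring of six atoms: H9, O9, C5, C10, C2 and O8. In the reactant `C[NH:1][CH:5]([OH:9])[C:10](=O)[CH:2]=[O:8]`, O9 carries H9 and is bonded to C5. C5 is bonded to C10, the carbon of the ketone group. C10 is bonded to C2, the carbon of the aldehyde group, and C2 bears O8. Between O8 and H9 the drawing shows a gap, and that gap is the only open side of the ring.

The products are `O=[C:10]=[CH:2][OH:8]` and `C[NH:1][CH:5]=[O:9]`. Reading one drawing against the other gives the list of changes. O8-H9 forms. O9-H9 breaks. C10-C5 breaks, and this cut divides the molecule into its two fragments. Around the ring the remaining bonds are redrawn: C5-O9 rises to a double bond, C2-C10 rises to a double bond, and C2-O8 drops to a single bond. N1 and its methyl group stay on C5 and leave with it.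

Three things are open. Where do the atoms of the ring stand at the beginning of the stretch in which the bonds change? Where on that stretch does the transition state lie, and how far has each of the three bonds come there? How high is the barrier?

Two conventions are needed for the walk along the path. On the electronic measures, the charges are IAO charges and the bond orders are of Wiberg's kind, in the IAO basis. On the energies, energies are given in electronic energy at B3LYP-D3(BJ)/def2-SVP in the gas phase, unless something else is named, and a barrier is counted from the minimum at the reactant end of the path.

The place to look at the start is the open side of the ring, the distance from O8 to H9, and beside it the carbon-carbon bond that has to go. The calculation finds that 1% into the stretch of the path in which the bonds change, the electronic energy at B3LYP-D3(BJ)/def2-SVP in the gas phase stands at 7.8 kcal/mol above the minimum at the reactant end of the path; O8-H9 is 1.80 Å long (bond order 0.08), O9-H9 is 0.98 Å long (0.79), C10-C5 is 1.57 Å long (0.89).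

Does the path pass through any resting place between the two ends? According to the calculation, the path runs in one stage.

Where is the top? The calculation finds that the transition state comes at 66% of the stretch of the path in which the bonds change. As for its character, judged by how far the bond changes have come, the transition state is central.

Now the three bonds at that top. What about the hydrogen, which is handed from one oxygen to the other? The calculation finds that O8-H9 and O9-H9 are about equally far along at the transition state. How does the carbon-carbon cut compare with the transfer? On this the calculation finds that at the transition state, O8-H9 is less advanced than C10-C5, and at the transition state, O9-H9 is less advanced than C10-C5.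

The same matter can be asked of the whole stretch. For the cut, C10-C5 reaches half of its change at 54% of the stretch of the path in which the bonds change. For the new bond to hydrogen, O8-H9 reaches half of its change at 72% of that stretch, and for the old one, O9-H9 reaches half of its change at 72% of that stretch.

Beyond the top, the thing to look at is H9 between its two oxygens, and what remains between C5 and C10. The calculation finds that 76% into the stretch of the path in which the bonds change, the electronic energy at B3LYP-D3(BJ)/def2-SVP in the gas phase stands at 27.1 kcal/mol above the minimum at the reactant end of the path; O8-H9 is 1.16 Å long (bond order 0.50), O9-H9 is 1.26 Å long (0.37), C10-C5 is 2.25 Å long (0.18).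

The height of the top remains. The path itself gives a 30.8 kcal/mol barrier in electronic energy above the minimum at the reactant end of the path at B3LYP-D3(BJ)/def2-SVP in the gas phase. On the same geometries, the second calculation gives a 37.8 kcal/mol barrier in electronic energy above the minimum at the reactant end of the path at ωB97M-V/def2-TZVP//B3LYP-D3(BJ)/def2-SVP in the gas phase.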